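What has to be made and broken, atom by atom, in this reaction: `COC(=O)O[C:4]1=[C:1](C(F)(F)F)[CH2:6][N:5]=[N:2][CH2:7]1>>COC(=O)O[C:4]([C:1](C(F)(F)F)=[CH2:6])=[CH2:7].[N:5]#[N:2]`?

The step drawn here, read from left to right, is a retro-Diels-Alder loss of dinitrogen from a 3,6-dihydropyridazine to a diene.

Begin with the bonds that break. There are two of them, C6-N5 and C7-N2, the single bonds that tie the two nitrogens to the two methylene carbons. No bond forms between atoms that were apart in the reactant. Every other change is a change of order between atoms that are already joined. C6-C1 rises to a double bond. C4-C7 rises to a double bond. C1-C4 drops to a single bond. N2-N5 rises to a triple bond.

Now look at the reactant as drawn, and you can see where each of these changes sits. It is a six-membered ring. Going round from C4, you meet C1, C6, N5, N2 and C7, and C7 closes the ring back onto C4. The ring holds two double bonds, one between C1 and C4 and one between N2 and N5. C6 and C7 each carry two hydrogens, and each is joined to one nitrogen of the ring, C6 to N5 and C7 to N2. C1 carries the trifluoromethyl group. C4 carries an oxygen, and that oxygen leads on to a carbonyl carbon bearing a methoxy group, so the substituent on C4 is a methyl carbonate group.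

What is new in the products is an open chain in place of the ring. C6 and C7 are now terminal methylene carbons of the diene, with C1 bearing the trifluoromethyl group and C4 the carbonate oxygen. The two nitrogens make up the second product, dinitrogen.

In this class one molecule passes through the saddle point; level, geometries and harmonic frequencies: B3LYP-D3(BJ)/def2-SVP, gas phase; both barriers count from the reactant at its lowest located minimum. The energy that vibrations keep at absolute zero, the zero-point energy, differs between starting point and saddle point: that difference is added. A correction of -1.9 kcal/mol leads from 10.3 kcal/mol in electronic energy to 8.4 kcal/mol with zero-point energy. In the 337 reactions counted for this class the median correction is -1.8 kcal/mol, four in five from -2.0 kcal/mol to -1.6 kcal/mol. For a further reaction of the class: its electronic barrier less 1.8 kcal/mol, margin 0.2 kcal/mol: enough in at least four of five counted reactions. For this reaction the median correction gives 8.5 kcal/mol, the computed barrier 8.4 kcal/mol: a gap of 0.1 kcal/mol, inside the margin.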